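In `N#Cc1ccc([C@H:4]2[CH:3]=[CH:9][CH2:6][CH:7]=[CH:8]2)cc1>>N#Cc1ccc(-[c:4]2[cH:3][cH:9][cH:6][cH:7][cH:8]2)cc1.[H][H]`, H4-H6 is the bond to be made, and H4-C4 and C6-H6 are the bonds to be broken. The step drawn here, read from left to right, is a loss of dihydrogen from a cyclohexa-1,4-diene to an arene. The reactant `N#Cc1ccc([CH:4]2[CH:3]=[CH:9][CH2:6][CH:7]=[CH:8]2)cc1` contains a six-membered carbon ring with two saturated ring atoms, C4 and C6. These two atoms stand opposite each other in the ring, with C3 and C9 on one path between them and C8 and C7 on the other. C3-C9 and C7-C8 are the two double bonds of this ring, and each of the atoms C3, C9, C7 and C8 bears one hydrogen. C4 bears H4 and a phenyl ring, which carries a cyano group para to C4. No bond of that phenyl ring or of its cyano group stands among those that change. C6 bears H6 and one further hydrogen, which has no label and stays on C6. The two hydrogens that end up bonded to each other therefore start on different ring atoms. The four ring bonds C4-C3, C4-C8, C9-C6 and C6-C7 are single in the reactant, and each gains double-bond character. C3-C9 and C7-C8 are double in the reactant, and their bond order drops. The products are dihydrogen, `[H][H]`, and `N#Cc1ccc(-[c:4]2[cH:3][cH:9][cH:6][cH:7][cH:8]2)cc1`, in which a new benzene ring replaces the diene ring; C4 now bears the cyanophenyl ring and no hydrogen, and C6 bears a single hydrogen. B3LYP-D3(BJ)/def2-SVP, gas phase, for energies, geometries and harmonic frequencies alike; in this class one molecule passes through the saddle point, and both barriers count from the reactant at its lowest located minimum. The energy that vibrations keep at absolute zero, the zero-point energy, differs between starting point and saddle point: that difference is added. The barrier goes from 45.4 kcal/mol in electronic energy to 40.4 kcal/mol with zero-point energy: by -5.0 kcal/mol. Four in five of 74 counted reactions of the class show a correction from -5.0 kcal/mol to -4.4 kcal/mol, median -4.6 kcal/mol. Among these reactions a correction of -4.6 kcal/mol brought the electronic barrier to the one with zero-point energy, within a margin of 0.4 kcal/mol, in at least four cases in five. Here: 40.8 kcal/mol with the median correction, 40.4 kcal/mol by the calculation: 0.4 kcal/mol apart, inside the margin.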